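The question is which bonds change in `O=[N+]([O-])[C@@H:5]([CH2:9][CH:3]=[CH2:4])[CH:7]=[CH2:1]>>O=[N+]([O-])/[CH:5]=[CH:7]/[CH2:1][CH2:4][CH:3]=[CH2:9]`, and what barrier the step has. As drawn, from left to right, this step is a Cope rearrangement. The bond to be made is C4-C1, and the bond to be broken is C9-C5. C4 and C1 are the two methylene ends of the reactant, and C9-C5 joins the methylene carbon C9 to C5, the carbon that bears the nitro group. Four further bonds change order in the same step: C3-C9 rises to a double bond, C5-C7 rises to a double bond, C4-C3 drops to a single bond and C7-C1 drops to a single bond. The reactant is an open-chain nitro compound with two carbon-carbon double bonds and no ring. Its reacting atoms run along the chain C1, C7, C5, C9, C3, C4: the vinyl group C7-C1 stands on C5, and the allyl group stands on C5 through C9 and ends in C3 and C4. C5 is the one stereocentre, and it carries a hydrogen, the nitro group, C7 and C9. C7 and C3 each carry one hydrogen; C1, C4 and C9 each carry two. The nitro group is attached at C5, and none of its own atoms is among the reacting atoms. At the saddle point the reacting atoms form a ring of six atoms, in the shape of a boat. The product is again an open chain, and the new bond C4-C1 links two methylene carbons. Its new double bond C5-C7 has the nitro group on C5 and C1 on C7, trans as drawn, and its other new double bond C3-C9 has C9 as a methylene end. Both barriers are electronic energies in the gas phase, counted from the reactant at its lowest located minimum, on geometries from B3LYP-D3(BJ)/def2-SVP. Between B3LYP-D3(BJ)/def2-SVP and B3LYP-D3(BJ)/def2-TZVP this step's barrier moves by -1.2 kcal/mol: from 37.7 kcal/mol to 36.5 kcal/mol. Of its class 506 steps are computed alike: for them that move has a median of -0.3 kcal/mol, and eight of ten lie between -1.0 kcal/mol and +0.7 kcal/mol: this step lies under the lower end of that span. Between B3LYP-D3(BJ)/def2-SVP and B3LYP-D3(BJ)/def2-TZVP the class's median move is small, -0.3 kcal/mol: on a next step of this class computed alike it is the allowance that counts: 1.0 kcal/mol around the barrier at B3LYP-D3(BJ)/def2-SVP with the median added, as in eight of ten or more of these steps. Held against this step: the sum, 37.4 kcal/mol, lies 0.9 kcal/mol from the barrier at B3LYP-D3(BJ)/def2-TZVP, 36.5 kcal/mol: inside the allowance. With the geometries unchanged, a better level, ωB97M-V/def2-TZVP, gives this step a barrier of 46.1 kcal/mol.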